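At the reactant end of the path stand two molecules, each with its bonds as drawn on the left of this scheme: `C[N-:7][N+:8]#[C:1]C#N.C1C[C:9](=[O:2])C1>>C[N:7]1[N:8]=[C:1](C#N)[O:2][C:9]12CCC2`. One molecule, `C[N-:7][N+:8]#[C:1]C#N`, is an open chain. A methyl group sits on N7, which carries the formal negative charge; then comes N8, which carries the formal positive charge; then C1, tied to N8 by a triple bond and bearing a cyano group. The other molecule, `[O:2]=[C:9]1CCC1`, is cyclobutanone: a four-membered carbon ring in which C9 holds O2 by a double bond. The step drawn here, read from left to right, is a 1,3-dipolar cycloaddition of a nitrile imine to a carbonyl group.

Comparing the two sides of the scheme gives the bonds that change. Two new bonds form, C1-O2 and N7-C9, so the carbon that bears the cyano group is joined to oxygen and the nitrogen that bears the methyl group is joined to the ring carbon. The ring that closes holds five atoms: N7, N8, C1, O2 and C9. O2-C9 drops to a single bond. C1-N8 is triple on the left and double on the right, and the right side shows no formal charge. There, N7 carries three bonds: to its methyl carbon, to N8 and to C9. C1 carries the cyano group, the double bond to N8 and a single bond to O2, and O2 links C1 with C9. C9 holds O2, N7 and two carbons of the four-membered ring, so it is shared by both rings.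

The setting, unless another is named: electronic energy, B3LYP-D3(BJ)/def2-SVP, the gas phase, with a barrier measured from the complex of the two partners. In what comes next, the charges are IAO charges and the bond orders are of Wiberg's kind, in the IAO basis. Along the path the bonds change in one stage. The bonds to look at are C1-O2 and N7-C9: at 25% of the stretch of the path in which the bonds change, the electronic energy at B3LYP-D3(BJ)/def2-SVP in the gas phase is 11.6 kcal/mol above the complex of the two partners, with C1-O2 at 2.16 Å (bond order 0.15), N7-C9 at 2.32 Å (0.17).

Where does the transition state lie? The transition state is reached at 37% of the stretch of the path in which the bonds change. How high is that point? The calculation gives a barrier that comes to 13.0 kcal/mol in electronic energy above the complex of the two partners at B3LYP-D3(BJ)/def2-SVP in the gas phase. Beside it stands a barrier that comes to 14.2 kcal/mol in electronic energy above the complex of the two partners at ωB97M-V/def2-TZVP//B3LYP-D3(BJ)/def2-SVP in the gas phase. How far have the two forming bonds come there? The two forming bonds have made 27% of their change in bond order at the transition state, on average: by that measure (under 40% early, over 60% late) it is early; where it lies on the way, in per cent of the stretch, is another measure.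

On the other side of the transition state, C1-O2 and N7-C9 are again the bonds to look at: at 51% of the stretch of the path in which the bonds change, the electronic energy at B3LYP-D3(BJ)/def2-SVP in the gas phase is 10.5 kcal/mol above the complex of the two partners, with C1-O2 at 1.85 Å (bond order 0.47), N7-C9 at 2.09 Å (0.42). The point at 51% of that stretch is not the path's end: its energy stands 50.5 kcal/mol above the minimum at the product end of the path. The step comes with a -40.0 kcal/mol reaction energy in electronic energy between the minima at the two ends of the path at B3LYP-D3(BJ)/def2-SVP in the gas phase. This step's reaction energy is better taken from ωB97M-V/def2-TZVP, which on the same geometries gives -48.9 kcal/mol.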